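`[H]/N=[CH:9]/[O:5]/[C:3](C)=[N:1]/O`

Two bonds carry this rearrangement: C9-N1 forms and C9-O5 breaks. In the same step, as the structures are drawn, C3-O5 rises to a double bond and C3-N1 drops to a single bond.

The starting material is `[H]/N=[CH:9]/[O:5]/[C:3](C)=[N:1]/O`. The carbon C9 bears one hydrogen and is doubly bonded to an unlabelled nitrogen that carries a hydrogen of its own. C9 hangs on the oxygen O5. O5 is bonded to C3, which holds a methyl group and a double bond to N1, and N1 bears a hydroxyl group. The product is `[H]/N=[CH:9]/[N:1](O)[C:3](C)=[O:5]`. There the same carbon C9 is attached to N1, the hydroxyl group is still on N1, and C3 has become a carbonyl carbon with O5 as its oxygen. The whole reaction is `[H]/N=[CH:9]/[O:5]/[C:3](C)=[N:1]/O>>[H]/N=[CH:9]/[N:1](O)[C:3](C)=[O:5]`.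

So the group built around C9 moves from one end of the three-atom chain O5, C3, N1 to the other end. The atoms that take part are C9, O5, C3 and N1, and at the transition state they form a ring of four atoms. The methyl group on C3, the hydroxyl group on N1 and the imine nitrogen on C9 keep their places on both sides of the arrow.

That leaves several things open for a chemist who wants to know what such a shift costs. Where do C9 and N1 stand at the start of the stretch in which the bonds change? How high is the top of the path? Where along that stretch does the top lie? And what is left of the old bond on the product side?

Some conventions are needed to follow the path. For the bonding, charges are IAO charges and bond orders are Wiberg bond orders in the IAO basis. For the heights, energies are given in electronic energy at B3LYP-D3(BJ)/def2-SVP in the gas phase, unless something else is named, and a barrier is counted from the minimum at the reactant end of the path.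

The place to begin is the gap between C9 and N1, set against the old link from C9 to the oxygen. According to the calculation, 1% into the stretch of the path in which the bonds change, the electronic energy at B3LYP-D3(BJ)/def2-SVP in the gas phase stands at 9.7 kcal/mol above the minimum at the reactant end of the path; C9-N1 is 2.31 Å long (bond order 0.05), C9-O5 is 1.40 Å long (0.93).

Next comes the question of the top of the path. The calculation gives a barrier of 39.9 kcal/mol in electronic energy above the minimum at the reactant end of the path at B3LYP-D3(BJ)/def2-SVP in the gas phase. With the second method on the same geometries it gives a barrier of 41.1 kcal/mol in electronic energy above the minimum at the reactant end of the path at ωB97M-V/def2-TZVP//B3LYP-D3(BJ)/def2-SVP in the gas phase.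

How far along is the molecule when it gets there? The calculation finds that the transition state lies at 42% of the stretch of the path in which the bonds change. What do the two bonds at C9 look like at that place? There, 42% into the stretch of the path in which the bonds change, the electronic energy at B3LYP-D3(BJ)/def2-SVP in the gas phase stands at 39.9 kcal/mol above the minimum at the reactant end of the path; C9-N1 is 1.86 Å long (bond order 0.47), C9-O5 is 1.79 Å long (0.48).

How far has each bond come when it is taken on its own? By the calculation, C9-O5 is half changed at 41% of the stretch of the path in which the bonds change, and C9-N1 is half changed at 46% of that stretch. As for the shape of the journey, the path runs in one stage.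

Beyond the top, the thing to look at is the distance from C9 to the oxygen it started on, and the contact of C9 with its new partner N1. On the product side of the path, 74% into the stretch of the path in which the bonds change, the electronic energy at B3LYP-D3(BJ)/def2-SVP in the gas phase stands at 9.9 kcal/mol above the minimum at the reactant end of the path; C9-N1 is 1.51 Å long (bond order 0.90), C9-O5 is 2.25 Å long (0.06).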